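Look at what sits on the reacting atoms in `Fc1cccc([C:6]([CH:9]=[C:10]=[O:8])=[O:7])c1.FC(F)(F)[CH:2]=[O:1]>>Fc1cccc([C:6]2=[CH:9][C:10](=[O:8])[O:1][C@@H:2](C(F)(F)F)[O:7]2)c1`. Start with the left-hand molecule. C6 carries a fluorophenyl ring, with the fluorine meta to C6, and it is double-bonded to O7, which makes it a ketone carbon. Next to it stands C9, which carries one hydrogen and is double-bonded to C10. C10 is double-bonded to O8 in turn, so C9, C10 and O8 make up a ketene, with the ketone attached at C9. And the partner? It is an aldehyde: C2 carries one hydrogen and a trifluoromethyl group, and it is double-bonded to O1.

Now, what can you read off the product? It holds a ring of six atoms, four carbons and two oxygens. Walk round it: C6, C9, C10, O1, C2, O7, and back to C6. Which bonds are new? O7-C2 forms and C10-O1 forms, so the two aldehyde atoms are stitched in between the ketone oxygen and the ketene carbon. What happens to the double bonds? O7-C6 drops to a single bond, C2-O1 drops to a single bond, and C9-C10 drops to a single bond. C6-C9 rises to a double bond, and C6 keeps its fluorophenyl ring. O8 stands as a carbonyl oxygen on C10 in the product, so C10 is the carbon of a cyclic ester. And C2? It carries a hydrogen, the trifluoromethyl group, O1 and O7, four different groups, and the product is drawn with one configuration there. Nothing leaves: you can find every atom of both reactants in the product.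

Energies are electronic, at B3LYP-D3(BJ)/def2-SVP; the barrier is counted from the complex of the two partners; each number in a solvent rests on single points at the gas-phase geometries and is set against the gas phase; 0.5 kcal/mol or less counts as about the same. The calculation finds a barrier of 6.7 kcal/mol in the gas phase. Acetonitrile raises the barrier by 0.3 kcal/mol in the conductor-like model and raises it by 0.1 kcal/mol in SMD: both count as about the same as in the gas phase. Toluene raises the barrier by 0.2 kcal/mol in the conductor-like model and leaves it unchanged to the tenth of a kcal/mol in SMD: both count as about the same as in the gas phase. In the conductor-like model the barrier comes out about the same in acetonitrile and in toluene: 0.1 kcal/mol apart. The charges are IAO charges. The labelled atoms are C2 and O1 of the aldehyde, C6 and O7 of the ketone, and C9, C10 and O8 of the ketene, and at them O7-C2 and C10-O1 form, C6-C9 rises to a double bond, and O7-C6, C9-C10 and C2-O1 drop to single bonds. At the transition state the labelled atoms bear about as much charge, signs aside, as at the reactant end of the path. Of every 100 steps computed alike whose labelled atoms bear about as much charge, signs aside, at the transition state, acetonitrile in the conductor-like model lowers the barrier in 47, leaves it about the same in 35 and raises it in 18: this step is one of the 35 with about the same barrier; in SMD acetonitrile leaves this step's barrier about the same.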